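Two bonds have to be made in the step `[CH:6]#[N+:5][S-:9].C[C:4]1=[CH:2]CCCC1=O>>C[C@@:4]12C(=O)CCC[C@@H:2]1[S:9][N:5]=[CH:6]2`: C6-C4 and S9-C2. Each of the bonds C6-N5 and C4-C2 remains a bond in the drawn product, with a change in how it is drawn: C6-N5 is triple on the left and double on the right, and C4-C2 is double on the left and single on the right. The step drawn here, read from left to right, is a 1,3-dipolar cycloaddition of a nitrile sulfide to an alkene.

In `[CH:6]#[N+:5][S-:9]` a three-atom chain runs from C6, which carries one hydrogen, through N5, which carries the formal positive charge, to S9, which carries the formal negative charge. In `C[C:4]1=[CH:2]CCCC1=O` the ring double bond links C4, which bears the methyl group and stands next to the ketone carbon, to C2, which bears one hydrogen. The drawn product joins C6 to C4 and S9 to C2, so a new ring closes through N5. The product is bicyclic: a five-membered ring holding one sulfur and one nitrogen is fused to the six-membered ketone ring. In it, C4 has four carbon neighbours, while C2 holds S9, C4, a ring methylene carbon and one hydrogen. N5 is joined to C6 by the double bond and to S9 by a single bond, and the formal charges of the reactant are gone. The ketone group takes part in none of the drawn bond changes.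

Two matters stay open from the structures alone: how high the barrier is, and where on the path it lies. For the energies that come next, barriers are counted from the complex of the two partners; unless something else is named they are given in electronic energy, in the gas phase, at B3LYP-D3(BJ)/def2-SVP. For the new bonds, by bond order is meant the Wiberg bond order in the IAO basis. Along the path the bonds change in one stage.

What separates C6 from C4, and S9 from C2, on the climb? At 25% of the stretch of the path in which the bonds change the electronic energy at B3LYP-D3(BJ)/def2-SVP in the gas phase is 10.4 kcal/mol above the complex of the two partners, with C6-C4 at 2.38 Å (bond order 0.15), S9-C2 at 2.78 Å (0.19).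

Where does the transition state lie? The transition state comes at 35% of the stretch of the path in which the bonds change, and judged by how far the bond changes have come, the transition state is early.

How high is the saddle point? It carries a barrier in electronic energy above the complex of the two partners at B3LYP-D3(BJ)/def2-SVP in the gas phase that comes to 11.4 kcal/mol, with a barrier in electronic energy above the complex of the two partners at ωB97M-V/def2-TZVP//B3LYP-D3(BJ)/def2-SVP in the gas phase that comes to 13.7 kcal/mol beside it.

Beyond the saddle point, the atoms to watch remain C6 and C4, S9 and C2. At 75% of the stretch of the path in which the bonds change the electronic energy at B3LYP-D3(BJ)/def2-SVP in the gas phase is 7.6 kcal/mol below the complex of the two partners, with C6-C4 at 1.67 Å (bond order 0.82), S9-C2 at 2.40 Å (0.72). At 75% of that stretch the path is not yet at its end: the energy there lies 22.4 kcal/mol above the minimum at the product end of the path. The step as a whole comes out with a -30.0 kcal/mol reaction energy in electronic energy between the minima at the two ends of the path at B3LYP-D3(BJ)/def2-SVP in the gas phase. With the geometries unchanged, a better level, ωB97M-V/def2-TZVP, gives this step a reaction energy of -39.7 kcal/mol.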